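`CC(C)[C:2](=[O:6])[CH2:9][C:5](=[O:4])[O-:3]`

Let us start with what the drawing gives us. On the left stands one anion. The carbonyl carbon C2 carries O6 as its ketone oxygen and bears an isopropyl group on one side. On its other side C2 is joined to the methylene carbon C9. C9 is joined in turn to C5, the carboxylate carbon, which holds O4 and O3. The formal negative charge is drawn on O3. So C9 stands between C2 and C5, with a carbon-oxygen multiple bond on each of its two neighbours.

Here is the step as we draw it: `CC(C)[C:2](=[O:6])[CH2:9][C:5](=[O:4])[O-:3]>>CC(C)[C:2]([O-:6])=[CH2:9].[C:5](=[O:4])=[O:3]`. The step drawn here, read from left to right, is a loss of carbon dioxide from a beta-keto carboxylate.

Now we read the two sides against each other. One bond is drawn as breaking, and that is C5-C9. On the right we have two species. One is `[O:4]=[C:5]=[O:3]`, in which C5 keeps O3 and O4, each drawn doubly bonded to it. The other is `[CH2:9]=[C:2]([O-:6])C(C)C`, in which the formal negative charge stands on O6. From the drawing, O3-C5 rises to a double bond. C9-C2 rises to a double bond as well, and C2-O6 drops to a single bond. C5-O4 is drawn double on both sides.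

We want to follow all this along the path, so we fix our terms on the board. For everything that comes, energies are given in electronic energy at B3LYP-D3(BJ)/ma-def2-SVP (with p functions on hydrogen) in a conductor-like polarizable continuum model of water and a barrier is counted from the minimum at the reactant end of the path, unless something else is named; the geometries were optimised in that medium too. Likewise, by bond order is meant the Wiberg bond order in the IAO basis.

Let us keep our eyes on C5 and C9. What length and bond order does C5-C9 have at a point on the climb? The point at 26% of the stretch of the path in which the bonds change has an electronic energy at B3LYP-D3(BJ)/ma-def2-SVP (with p functions on hydrogen) in a conductor-like polarizable continuum model of water of 12.6 kcal/mol above the minimum at the reactant end of the path, with 1.92 Å for C5-C9 (bond order 0.65). Where does C5-C9 reach the middle of its change? C5-C9 reaches half of its change at 48% of the stretch of the path in which the bonds change. And what do C5 and C9 show at a point further along? The point at 75% of the stretch of the path in which the bonds change has an electronic energy at B3LYP-D3(BJ)/ma-def2-SVP (with p functions on hydrogen) in a conductor-like polarizable continuum model of water of 25.2 kcal/mol above the minimum at the reactant end of the path, with 2.47 Å for C5-C9 (bond order 0.20). The calculation assigns the step a 24.9 kcal/mol reaction energy in electronic energy between the minima at the two ends of the path at B3LYP-D3(BJ)/ma-def2-SVP (with p functions on hydrogen) in a conductor-like polarizable continuum model of water.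

How high is the barrier? The computed climb comes out as a barrier of 25.4 kcal/mol in electronic energy above the minimum at the reactant end of the path at B3LYP-D3(BJ)/ma-def2-SVP (with p functions on hydrogen) in a conductor-like polarizable continuum model of water. Beside it stands a barrier of 24.2 kcal/mol in electronic energy above the minimum at the reactant end of the path at ωB97M-V/def2-TZVP//B3LYP-D3(BJ)/ma-def2-SVP (with p functions on hydrogen) in a conductor-like polarizable continuum model of water. Along the path the bonds change in one stage.

Where does the transition state lie? 87% of the stretch of the path in which the bonds change lies before the transition state. And how far has C5-C9 gone at that transition state? At the transition state the breaking bond stands at 89% of its change in bond order; under 40% counts as early and over 60% as late, so it is late; the per cent of the stretch measures something else, the place on the way.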